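`C[C:9]#[C:4]C.c1cncc([S:5][OH:8])c1>>C/[CH:9]=[C:4](\C)[S@@:5](c1cccnc1)=[O:8]`

`C[C:9]#[C:4]C.Fc1c(F)c(F)c([S:5][OH:8])c(F)c1F>>C/[CH:9]=[C:4](\C)[S@:5](c1c(F)c(F)c(F)c(F)c1F)=[O:8]`

One class holds both reactions shown: taken from left to right as drawn, either one is a syn addition of a sulfenic acid to an alkyne over five centres, giving the vinyl sulfoxide.

Same in both reactions: the left-hand side holds the alkyne, with one methyl group on C9 and one on C4, plus a sulfenic acid in which S5 carries O8 and O8 carries H8. The right-hand side is a single molecule, the vinyl sulfoxide. There C9 carries the former H8 and its methyl group, C4 carries its methyl group and S5, and S5 carries O8.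

Note the bond changes, once for both members. New on the right-hand side: C9-H8 and C4-S5, two bonds that form. Gone: O8-H8, which breaks. C9-C4 is a triple bond on the left-hand side and a double bond on the right-hand side. The sulfur-oxygen bond between S5 and O8 is drawn single on the left-hand side and double on the right-hand side.

Only one group differs. The 3-pyridyl member has a pyridine ring, bonded to S5 through a ring carbon, with one ring carbon between that carbon and the nitrogen. The pentafluorophenyl member has a benzene ring bonded to S5, with a fluorine on each of the other five ring carbons. On both sides of each reaction the group stands directly on S5, and S5 is one of the atoms whose bonds change.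

For both members the reaction energy is taken between the separate, relaxed molecules of the two sides, right-hand side less left-hand side; the same structures, those optimised at B3LYP-D3(BJ)/def2-SVP, are used at both levels; which member has the lower, that is the more negative, reaction energy is said only for differences above 1.0 kcal/mol; the reaction energies compared are electronic ones, for the gas phase.

The 3-pyridyl member's reaction energy at M06-2X/def2-TZVP amounts to -23.3 kcal/mol, the pentafluorophenyl member's to -19.6 kcal/mol; the difference comes to 3.7 kcal/mol, and the lower value belongs to the 3-pyridyl member.

Taken at ωB97M-V/def2-TZVP, the reaction energy is -27.5 kcal/mol in the 3-pyridyl member's case and -23.7 kcal/mol in the pentafluorophenyl member's; the two differ by 3.8 kcal/mol, with the 3-pyridyl member the lower.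

Subtracting the 3-pyridyl member's reaction energy from the pentafluorophenyl member's gives the energy of a formal exchange: the pentafluorophenyl member's reaction forwards, the 3-pyridyl member's backwards.

The 3-pyridyl member's reaction energy shifts by -4.2 kcal/mol between M06-2X/def2-TZVP and ωB97M-V/def2-TZVP; the pentafluorophenyl member's shifts by -4.1 kcal/mol: the difference goes from +3.7 kcal/mol to +3.8 kcal/mol, a change of 0.1 kcal/mol.

The count for this class covers 279 pairs built from 200 reactions: signs aside, the median is 2.9 kcal/mol for a reaction energy's shift and 0.2 kcal/mol for a difference's change, and 0.7 kcal/mol bounds the change in eight pairs out of ten; for the 184 pairs that can be ranked at M06-2X/def2-TZVP, the ranking at ωB97M-V/def2-TZVP is the same in 170, reversed in none and too close to call in 14; the pairs counted for the class include this pair.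

If a further pair from the class is to be judged, carry the difference at M06-2X/def2-TZVP over unchanged; eight times out of ten the difference at ωB97M-V/def2-TZVP lies within 0.7 kcal/mol of that; the lower member stays the lower in 170 of 184 pairs that can be ranked; a difference changes by 0.2 kcal/mol in the median, a reaction energy on its own shifts by 2.9 kcal/mol: at least twice as much; the accuracy of either level is not what these counts test.

In this pair the difference changes by 0.1 kcal/mol, within the rule's 0.7 kcal/mol; and the 3-pyridyl member keeps the lower reaction energy from M06-2X/def2-TZVP to ωB97M-V/def2-TZVP.

How often such an estimate holds was counted on some computed cases of the class; for further cases it may hold less often.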